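`C1C[N+:5]([O-:3])=[CH:4]C1.C[C:9](C)=[CH:8]C(=O)C(F)(F)F`

Two methyl groups sit on C9 of each alkene, and C8 bears one hydrogen and the group that is changed. In one reaction that group is trifluoroacetyl: `C1C[N+:5]([O-:3])=[CH:4]C1.C[C:9](C)=[CH:8]C(=O)C(F)(F)F>>C[C:9]1(C)[C@@H:4]2CCC[N:5]2[O:3][C@H:8]1C(=O)C(F)(F)F`. In the other it is trifluoromethyl: `C1C[N+:5]([O-:3])=[CH:4]C1.C[C:9](C)=[CH:8]C(F)(F)F>>C[C:9]1(C)[C@@H:4]2CCC[N:5]2[O:3][C@H:8]1C(F)(F)F`. The second partner is the same in both, the five-membered ring `C1C[N+:5]([O-:3])=[CH:4]C1`, with O3 on N5 and C4 joined to N5 by a double bond.

Which bonds must change? C4-C9 and O3-C8 form, while C4-N5 and C9-C8 each drop to a single bond. The changed group stands on C8, an atom that gains a bond.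

What should the change do to the barrier? The forecaster reasoned that the trifluoroacetyl carbonyl would conjugate with the double bond and pull strongly on C8 and C9. It thought that a trifluoromethyl group would withdraw only inductively and offer no such conjugation. The forecaster expected the trifluoroacetyl member to have the clearly lower barrier, and it judged the gap to be typical of a conjugating carbonyl set against a purely inductive group.

Unless something else is named, an energy here is an electronic energy at ωB97M-V/def2-TZVP on geometries from B3LYP-D3(BJ)/def2-SVP in the gas phase and a barrier is counted from the separated molecules. The blind forecast that the trifluoroacetyl member would have the lower barrier holds: the barrier in electronic energy above the separated molecules at ωB97M-V/def2-TZVP//B3LYP-D3(BJ)/def2-SVP in the gas phase for the trifluoroacetyl member, 13.4 kcal/mol, is lower than that for the trifluoromethyl member, 14.9 kcal/mol. On the size of the gap, the blind forecast of 5.0 kcal/mol for the gap by which the trifluoroacetyl member would lie below the other, both barriers taken in electronic energy above the separated molecules at ωB97M-V/def2-TZVP//B3LYP-D3(BJ)/def2-SVP in the gas phase, came out 3.5 kcal/mol too large. Read from member to member, the barrier in electronic energy above the separated molecules at ωB97M-V/def2-TZVP//B3LYP-D3(BJ)/def2-SVP in the gas phase of the trifluoroacetyl member lies 1.5 kcal/mol below that of the trifluoromethyl member. The barrier in electronic energy above the separated molecules at B3LYP-D3(BJ)/def2-SVP in the gas phase for the trifluoroacetyl member, 6.9 kcal/mol, is lower than that for the trifluoromethyl member, 9.1 kcal/mol.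

What happens at each transition state? The changed group stands on C8, the carbon end of O3-C8, and C4-C9 closes at the other end of the alkene. The bond orders are of Wiberg's kind, in the IAO basis and the charges are IAO charges, at B3LYP-D3(BJ)/def2-SVP. C4-C9 is further along than O3-C8 at the transition state of the trifluoroacetyl member.

How evenly do the bonds change? The synchronicity at the transition state of the trifluoroacetyl member, 0.59, is smaller than that at the transition state of the trifluoromethyl member, 0.93. The transition state is central in both members, and the two members are about the same in the mean share of their change in bond order that the two forming bonds have made and the charge on C4, all at the transition state.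

Where does the step end? The reaction energy in electronic energy between the separate, relaxed molecules of the two sides at ωB97M-V/def2-TZVP//B3LYP-D3(BJ)/def2-SVP in the gas phase for the trifluoroacetyl member, -25.0 kcal/mol, is higher than that for the trifluoromethyl member, -29.2 kcal/mol.

What charge sits on the atoms of the forming bonds? At the oxygen end, the charge on O3 at the transition state of the trifluoroacetyl member, -0.37 e, is more positive than that at the transition state of the trifluoromethyl member, -0.40 e. At the carbon that carries the changed group, the charge on C8 at the transition state of the trifluoroacetyl member, -0.21 e, is more negative than that at the transition state of the trifluoromethyl member, -0.14 e. On the remaining alkene carbon, the charge on C9 at the transition state of the trifluoromethyl member, -0.01 e, is more negative than that at the transition state of the trifluoroacetyl member, 0.05 e.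

Does the charge on C9 at the transition state go along with the barrier?

In this pair the lower barrier in electronic energy above the separated molecules at ωB97M-V/def2-TZVP//B3LYP-D3(BJ)/def2-SVP in the gas phase goes with the more positive charge on C9 at the transition state.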